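`Clc1ccc([N:1]=[N+:7]=[N-:9])cc1.CO[C:5]#[CH:3]`

The alkyne carbon C5 carries the methoxy group in `[CH:3]#[C:5]OC` and the methyl group in `[CH:3]#[C:5]C`, while C3 carries a hydrogen in both. The partner in both reactions is the azide `[N-:9]=[N+:7]=[N:1]c1ccc(Cl)cc1`, with the chlorophenyl ring on N1 and with N9 at the open end of the chain. The methoxy member is drawn as `Clc1ccc([N:1]=[N+:7]=[N-:9])cc1.CO[C:5]#[CH:3]>>CO[c:5]1[n:1](-c2ccc(Cl)cc2)[n:7][n:9][cH:3]1`. The bonds N1-C5 and N9-C3 form, and the product holds a ring of five atoms. The group that is changed stands directly on C5, an atom that gains a bond.

The forecaster reasoned that the chlorine would leave the aryl azide modestly electron-poor, and that the highest occupied orbital of the alkyne would control the reaction with the lowest empty orbital of the azide. It expected the oxygen lone pair to push electron density onto C3 and to make that carbon the nucleophilic end. The forecaster reasoned that N9 would be the most electrophilic site of the azide, and that this would suit a nucleophilic C3. A methyl group was thought to be only a weak donor, and the methyl alkyne should then behave nearly like an unactivated one. The forecaster concluded that the methoxy member would have the lower barrier and that a definite gap would separate the two members.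

The level is ωB97M-V/def2-TZVP//B3LYP-D3(BJ)/def2-SVP in the gas phase, the energies are given in electronic energy and a barrier is counted from the separated molecules, unless something else is named. The blind forecast that the methoxy member would have the lower barrier holds: the barrier in electronic energy above the separated molecules at ωB97M-V/def2-TZVP//B3LYP-D3(BJ)/def2-SVP in the gas phase for the methoxy member, 18.2 kcal/mol, is lower than that for the methyl member, 20.2 kcal/mol. On the size of the gap, the blind forecast of 4.0 kcal/mol for the gap by which the methoxy member would lie below the other, both barriers taken in electronic energy above the separated molecules at ωB97M-V/def2-TZVP//B3LYP-D3(BJ)/def2-SVP in the gas phase, came out 2.0 kcal/mol too large, which counts as a hit. From one member to the other, the barrier in electronic energy above the separated molecules at ωB97M-V/def2-TZVP//B3LYP-D3(BJ)/def2-SVP in the gas phase of the methoxy member lies 2.0 kcal/mol below that of the methyl member.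

The transition states come next. By bond order is meant the Wiberg bond order in the IAO basis, by charge the IAO charge, at B3LYP-D3(BJ)/def2-SVP. The reacting atoms form a ring of five atoms at each transition state, and the transition state is early in both members. The two forming bonds are the next question. The two members are about the same in the mean share of their change in bond order that the two forming bonds have made and the charge on N9, all at the transition state. Taken bond by bond, N9-C3 and N1-C5 are about equally far along at the transition state of the methoxy member. For the evenness of the bond changes in the two members, the synchronicity at the transition state of the methyl member, 0.85, is smaller than that at the transition state of the methoxy member, 0.97. At the end of the step, the reaction energy in electronic energy between the separate, relaxed molecules of the two sides at ωB97M-V/def2-TZVP//B3LYP-D3(BJ)/def2-SVP in the gas phase for the methyl member, -70.3 kcal/mol, is higher than that for the methoxy member, -77.8 kcal/mol.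

The charges on the reacting atoms remain, beginning at the carbon that bears the changed group. At C5, the charge on C5 at the transition state of the methyl member, 0.02 e, is more negative than that at the transition state of the methoxy member, 0.18 e. At N1, the charge on N1 at the transition state of the methyl member, -0.20 e, is more negative than that at the transition state of the methoxy member, -0.17 e. At C3, the charge on C3 at the transition state of the methyl member, -0.22 e, is more positive than that at the transition state of the methoxy member, -0.33 e. Does the charge on C3 go along with the barrier?

In this pair the lower barrier in electronic energy above the separated molecules at ωB97M-V/def2-TZVP//B3LYP-D3(BJ)/def2-SVP in the gas phase goes with the more negative charge on C3 at the transition state.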